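On the left of `O=[S@@:5](c1ccccc1)[O:2][CH2:6][C:3](Cl)=[CH2:1]>>O=[S:5](c1ccccc1)([CH2:1][C:3](Cl)=[CH2:6])=[O:2]`, S5 carries a phenyl ring, an oxygen drawn with a double bond, and O2. O2 is bonded to the methylene carbon C6, C6 is joined to C3, and C3 bears the chlorine and the double bond to the methylene end C1. On the right, S5 still has its phenyl ring and its other oxygen, but O2 is now drawn double to it and C1 is bonded to it. The chlorine stays on C3.

Which bonds have to change? C1-S5 forms and C6-O2 breaks. C3-C6 rises to a double bond, C1-C3 drops to a single bond, and O2-S5 rises to a double bond. The step drawn here, read from left to right, is a [2,3] rearrangement of an allyl sulfinate to an allyl sulfone.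

What lies between these two structures? The calculation locates a saddle point at which S5, O2, C6, C3 and C1 form a ring of five atoms. This saddle point and the minima on both sides were optimised at B3LYP-D3(BJ)/def2-SVP. Every other level in this account is a single point on those geometries.

How high is the saddle point, and how far does the number differ from level to level? Unless something else is named, barriers are counted from the reactant at its lowest located minimum and given in electronic energy, in the gas phase, at B3LYP-D3(BJ)/def2-SVP. For the geometry's own level, the step has a barrier that comes to 40.2 kcal/mol above the reactant at its lowest located minimum, in electronic energy at B3LYP-D3(BJ)/def2-SVP in the gas phase. The first single point brings a barrier that comes to 32.9 kcal/mol above the reactant at its lowest located minimum, in electronic energy at B3LYP-D3(BJ)/def2-TZVP//B3LYP-D3(BJ)/def2-SVP in the gas phase. The second single point brings a barrier that comes to 42.0 kcal/mol above the reactant at its lowest located minimum, in electronic energy at M06-2X/def2-TZVP//B3LYP-D3(BJ)/def2-SVP in the gas phase.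

What separates the two ends of the step? The geometry's own level yields a reaction energy that comes to 4.0 kcal/mol between the reactant and the product, each at its lowest located minimum, in electronic energy at B3LYP-D3(BJ)/def2-SVP in the gas phase. From the first single point comes a reaction energy that comes to -10.3 kcal/mol between the reactant and the product, each at its lowest located minimum, in electronic energy at B3LYP-D3(BJ)/def2-TZVP//B3LYP-D3(BJ)/def2-SVP in the gas phase. From the second comes a reaction energy that comes to -7.8 kcal/mol between the reactant and the product, each at its lowest located minimum, in electronic energy at M06-2X/def2-TZVP//B3LYP-D3(BJ)/def2-SVP in the gas phase.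

What, then, stands between each single point and the barrier of the optimisation level? For the first single point, with B3LYP-D3(BJ)/def2-SVP as the reference, B3LYP-D3(BJ)/def2-TZVP//B3LYP-D3(BJ)/def2-SVP gives a barrier, counted from the reactant at its lowest located minimum, that is 7.3 kcal/mol lower, in electronic energy in the gas phase. For the second, with B3LYP-D3(BJ)/def2-SVP as the reference, M06-2X/def2-TZVP//B3LYP-D3(BJ)/def2-SVP gives a barrier, counted from the reactant at its lowest located minimum, that is 1.8 kcal/mol higher, in electronic energy in the gas phase.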